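The question: which bonds change in the step `C[Si](C)(C)C[C@@H:8]1[C:3](C)=[C:6](C)[C:2]1=O>>C[Si](C)(C)C/[CH:8]=[C:3](\C)[C:6](C)=[C:2]=O`, where on the path does the transition state lie, and how high is the barrier?

At the reactant end, `C[Si](C)(C)C[C@@H:8]1[C:3](C)=[C:6](C)[C:2]1=O`, every bond of the four-membered ring is in place. The ring is made of C2, C3, C6 and C8. C2 carries the carbonyl oxygen and is bonded to C6 and to C8. C3 and C6 each carry a methyl group, and the ring's carbon-carbon double bond joins these two atoms. C8 is the one ring atom with a hydrogen; it also carries the trimethylsilylmethyl group and is drawn as a stereocentre.

On the right, `C[Si](C)(C)C/[CH:8]=[C:3](\C)[C:6](C)=[C:2]=O` has no ring. The four carbons form an open chain in the order C8, C3, C6, C2, and C2 still carries its oxygen. C8 keeps its hydrogen and the trimethylsilylmethyl group, and the silicon atom has the same neighbours on both sides. C3 and C6 keep their methyl groups, and C2 ends up with two double bonds, one to oxygen and one to C6.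

Comparing the two drawings gives the changes. C2-C8 breaks. C2-C6 rises to a double bond, C3-C8 rises to a double bond, and C6-C3 drops to a single bond.

The step drawn here, read from left to right, is an electrocyclic ring opening of a cyclobutenone to a vinylketene.

Energies are given in electronic energy at B3LYP-D3(BJ)/def2-SVP in the gas phase, unless something else is named, and a barrier is counted from the minimum at the reactant end of the path. The bond orders are of Wiberg's kind, in the IAO basis.

The bond to follow is the one that breaks, C2-C8. Where along the path is C2-C8 half changed? C2-C8 is half changed at 49% of the stretch of the path in which the bonds change. The atoms to look at next are C2 and C8 again: 51% into the stretch of the path in which the bonds change, the electronic energy at B3LYP-D3(BJ)/def2-SVP in the gas phase stands at 25.3 kcal/mol above the minimum at the reactant end of the path; C2-C8 is 2.09 Å long (bond order 0.46).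

Where does the transition state lie? The transition state lies at 52% of the stretch of the path in which the bonds change. And how does it stand by the progress of the bonds? Judged by how far the bond changes have come, the transition state is central. The path runs in one stage.

How high is the barrier? In the calculation the climb comes out as a barrier of 25.4 kcal/mol in electronic energy above the minimum at the reactant end of the path at B3LYP-D3(BJ)/def2-SVP in the gas phase. Beside it stands a barrier of 28.9 kcal/mol in electronic energy above the minimum at the reactant end of the path at ωB97M-V/def2-TZVP//B3LYP-D3(BJ)/def2-SVP in the gas phase.

Then C2 and C8 once more: 100% into the stretch of the path in which the bonds change, the electronic energy at B3LYP-D3(BJ)/def2-SVP in the gas phase stands at 13.7 kcal/mol above the minimum at the reactant end of the path; C2-C8 is 2.54 Å long (bond order 0.09). At 100% of that stretch the path is not yet at its end: the energy there lies 9.1 kcal/mol above the minimum at the product end of the path. The calculation gives a reaction energy of 4.6 kcal/mol in electronic energy between the minima at the two ends of the path at B3LYP-D3(BJ)/def2-SVP in the gas phase.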